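`FC(F)(F)c1ccc(/[CH:7]=[CH:1]/[CH2:9][SiH3:6])cc1`

Start with what sits at the ends of the chain, which you can read straight from the drawing. A silyl group sits on the methylene carbon C9, and a benzene ring sits on the alkene carbon C7, with a trifluoromethyl group para to C7 on that ring. Here is the step as drawn: `FC(F)(F)c1ccc(/[CH:7]=[CH:1]/[CH2:9][SiH3:6])cc1>>FC(F)(F)c1ccc([C@@H:7]([CH:1]=[CH2:9])[SiH3:6])cc1`. The step drawn here, read from left to right, is a 1,3-silyl shift of an allylsilane.

What is the reactant, then? It is a three-carbon chain, C7, C1 and C9, with the aryl group at one end and silicon at the other. The double bond lies between C7 and C1 and is drawn trans. C7 and C1 each bear one hydrogen, and C9 bears two. The silicon atom, Si6, carries three hydrogens, and C9 is its one carbon neighbour.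

Which bonds change? There are four of them, all among Si6, C9, C1 and C7. Si6-C9 breaks. Si6-C7 forms, joining the silicon to the carbon that holds the benzene ring. C9-C1 rises to a double bond, and C1-C7 drops to a single bond. No hydrogen changes its place, and the trifluoromethyl group stands para to C7 in both structures.

What is new in the product? C7 now bears the silyl group, the benzene ring, its hydrogen and C1: four different groups, which makes it a stereocentre, drawn as one configuration. C9 is now a methylene end with no silicon on it.

Barriers from the reactant at its lowest located minimum, in electronic energy, in the gas phase, on geometries optimised at B3LYP-D3(BJ)/def2-SVP. The barrier of this step: 47.5 kcal/mol at B3LYP-D3(BJ)/def2-SVP; 46.8 kcal/mol at ωB97M-V/def2-TZVP; the move, -0.7 kcal/mol. The class's own record, 138 steps computed alike: a median move of -1.5 kcal/mol, eight of ten from -2.7 kcal/mol to 0.0 kcal/mol: this step lies inside that span. What to allow for on a next step of this class computed alike: 1.5 kcal/mol around the barrier at B3LYP-D3(BJ)/def2-SVP with the class's median added, as in eight of ten or more of these steps. For this step too the sum came within the allowance: 46.0 kcal/mol, 0.8 kcal/mol from its barrier at ωB97M-V/def2-TZVP; taken as it is, the barrier at B3LYP-D3(BJ)/def2-SVP misses that at ωB97M-V/def2-TZVP by 0.7 kcal/mol; this step is one of the 138 steps counted.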